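`C/[N:9]=[CH:4]/[CH:8]=[CH:5]\[O:3][C:1](=O)c1ccc([N+](=O)[O-])cc1>>C[N:9](/[CH:4]=[CH:8]\[CH:5]=[O:3])[C:1](=O)c1ccc([N+](=O)[O-])cc1`

`C[Si](C)(C)C[C:1](=O)[O:3]/[CH:5]=[CH:8]\[CH:4]=[N:9]\C>>C[Si](C)(C)C[C:1](=O)[N:9](C)/[CH:4]=[CH:8]\[CH:5]=[O:3]`

One class holds both reactions shown: taken from left to right as drawn, either one is a 1,5-shift of an acyl group from oxygen to nitrogen.

Both reactions share the same five-atom chain, N9, C4, C8, C5 and O3, with a methyl group on N9, and the same acyl carbon C1, which bears a doubly bonded oxygen. On the left-hand side, the 4-nitrophenyl member and the (trimethylsilyl)methyl member are each an enol ester that ends in an imine: O3 is bonded to C1 and to C5, C5 is doubly bonded to C8, C8 is singly bonded to C4, and C4 is doubly bonded to N9. On the right-hand side, each is an amide with an aldehyde at the other end of the chain: N9 is bonded to C1, to C4 and to its methyl group, and O3 is bonded to C5 alone. N9-C1 forms and O3-C1 breaks. Along the chain, N9-C4 drops to a single bond, C4-C8 rises to a double bond, C8-C5 drops to a single bond and C5-O3 rises to a double bond.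

The one group that differs is the substituent on C1, so on both sides it sits directly on an atom whose bonds change. In the 4-nitrophenyl member it is a benzene ring joined to C1 through a ring carbon, with the nitro group para to that carbon. In the (trimethylsilyl)methyl member it is a methylene carbon bonded to C1; the silicon, with its three methyl groups, is bonded to that methylene carbon and not to C1.

The structures of reactants and products were optimised once, in the gas phase, and both media use them; lower means further towards the negative; at 1.0 kcal/mol or less apart, two reaction energies are too close to call; right-hand side less left-hand side, taken between the reactant and the product, each at its lowest located minimum: that is either member's reaction energy; the four reaction energies are electronic energies, computed at B3LYP-D3(BJ)/def2-SVP.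

In the gas phase, -6.3 kcal/mol is computed as the reaction energy of the 4-nitrophenyl member, -6.1 kcal/mol as that of the (trimethylsilyl)methyl member: a difference of 0.2 kcal/mol, too close to call.

In a conductor-like polarizable continuum model of acetonitrile the reaction energy of the 4-nitrophenyl member is -7.9 kcal/mol and that of the (trimethylsilyl)methyl member -9.7 kcal/mol: a difference of 1.8 kcal/mol, and the (trimethylsilyl)methyl member lies lower.

On paper, the (trimethylsilyl)methyl member's reaction forwards and the 4-nitrophenyl member's backwards add up to an exchange, whose energy is the (trimethylsilyl)methyl member's reaction energy less the 4-nitrophenyl member's.

On going from the gas phase to the conductor-like model of acetonitrile the reaction energy of the 4-nitrophenyl member shifts by -1.6 kcal/mol, the one of the (trimethylsilyl)methyl member by -3.6 kcal/mol; the difference was +0.2 kcal/mol and becomes -1.8 kcal/mol: a change of 2.0 kcal/mol.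

Within the class (168 counted pairs from 147 reactions), signs aside, the median is 2.0 kcal/mol for a reaction energy's shift and 1.1 kcal/mol for a difference's change, and 2.2 kcal/mol bounds the change in eight pairs out of ten; for the 107 pairs that can be ranked in the gas phase, the ranking in the conductor-like model of acetonitrile is the same in 82, reversed in 2 and too close to call in 23; this pair is one of the pairs counted for the class.

If a further pair from the class is to be judged, the difference in the gas phase is kept as the estimate in the conductor-like model of acetonitrile, with 2.2 kcal/mol either way covering eight cases out of ten; the ranking is kept in 82 of 107 ranked pairs; a difference changes by 1.1 kcal/mol in the median, a reaction energy on its own shifts by 2.0 kcal/mol: more, though not twice as much; whether the continuum model is right in itself, these counts do not say.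

Carried over unchanged, this pair's difference would be off by 2.0 kcal/mol, within the 2.2 kcal/mol allowed; and a ranking is possible in the conductor-like model of acetonitrile (the (trimethylsilyl)methyl member lower) but not in the gas phase.

How often such an estimate holds was counted on some computed cases of the class; for further cases it may hold less often.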